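The structures as drawn place a vinyl group on one reacting carbon and a dioxolane ring on the other: `C=C/[CH:1]=[N+:9](/C)[O-:7].C1COC([C:2]#[N:6])O1>>C=C[C@@H:1]1[N:9](C)[O:7][C:2](C2OCCO2)=[N:6]1`. As drawn, from left to right, this step is a 1,3-dipolar cycloaddition of a nitrone to a nitrile. The nitrone holds its three reacting atoms in a row: C1, N9 and O7. C1 is joined to N9 by a double bond and bears one hydrogen and the vinyl group, whose two carbons take no part in the bond changes. N9 bears a methyl group and the formal positive charge. O7 is a terminal oxygen, singly bonded to N9, and carries the formal negative charge. The partner is a nitrile in which C2 and N6 are joined by a triple bond. N6 is terminal and bears no substituent. C2 is attached to a carbon of the five-membered dioxolane ring, the carbon that stands between the two ring oxygens and carries one hydrogen. Neither ring oxygen is a reacting atom, and the dioxolane ring passes unchanged into the product.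

The pairing of the ends is read from the labels: C1 meets N6, and O7 meets C2. Two bonds form, C1-N6 and O7-C2. C1-N9 drops to a single bond, and N6-C2, a triple bond in the nitrile, is drawn as a double bond in the product. The new ring runs through C1, N6, C2, O7 and N9. In it C1 bears the hydrogen, the vinyl group, N9 and N6, and is drawn as a stereocentre; N9 bears the methyl group, C2 bears the dioxolane ring, and the ring is drawn with formal charges on neither N9 nor O7.

Both barriers count from the separated molecules, at B3LYP-D3(BJ)/def2-SVP in the gas phase, with geometries and harmonic frequencies of that level; in this class two molecules meet at the saddle point. The energy that vibrations keep at absolute zero, the zero-point energy, differs between starting point and saddle point: that difference is added. In electronic energy 9.8 kcal/mol, with zero-point energy 11.1 kcal/mol: this reaction's correction comes to +1.3 kcal/mol. Four in five of 49 counted reactions of the class show a correction from +1.1 kcal/mol to +1.7 kcal/mol, median +1.5 kcal/mol. What to try on a further reaction of the class: add 1.5 kcal/mol, allow a margin of 0.4 kcal/mol; at least four cases in five stayed inside that. For this reaction the sum is 11.3 kcal/mol, the computed barrier 11.1 kcal/mol: a gap of 0.2 kcal/mol, inside the margin.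

How often such an estimate holds was counted on some computed cases of the class; for further cases it may hold less often.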